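`C[C:3](/[CH:9]=[C:6](/c1cccnc1)[CH:7]=[CH2:2])=[C:1]=O`

A methyl group on C3 and a pyridyl group on C6 are the two substituents on the reacting chain of `C[C:3](/[CH:9]=[C:6](/c1cccnc1)[CH:7]=[CH2:2])=[C:1]=O>>C[C:3]1=[CH:9][C:6](c2cccnc2)=[CH:7][CH2:2][C:1]1=O`.

As drawn, from left to right, this step is a six-electron ring closure of a dienylketene to a cyclohexa-2,4-dienone.

What is the reactant, atom by atom? C1 is the central carbon of the ketene, with a double bond to its oxygen and a second double bond to C3. C3 bears the methyl group and a single bond to C9. C9 carries one hydrogen and a double bond to C6. C6 bears the pyridyl group and a single bond to C7. C7 carries one hydrogen and a double bond to C2, a methylene end with two hydrogens.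

Which atoms meet? The chain C1, C3, C9, C6, C7, C2 has C1 and C2 as its ends: the ketene carbon and the methylene end. C1-C2 forms, and this is the one new bond between atoms that were apart. No hydrogen changes its place in the drawn structures.

What becomes of the bonds between these two ends? C1-C3 drops to a single bond. C9-C6 drops to a single bond. C7-C2 drops to a single bond. C3-C9 rises to a double bond, and C6-C7 rises to a double bond.

What is new in the product? It holds a ring of six carbons. C1 is now a ring carbonyl carbon, bonded to C2 and C3, and C2 is a ring methylene.

Geometries from B3LYP-D3(BJ)/def2-SVP; on them electronic energies in the gas phase, barriers from the minimum at the reactant end of the path. Between B3LYP-D3(BJ)/def2-SVP and B3LYP-D3(BJ)/def2-TZVP this step's barrier moves by +0.9 kcal/mol: from 6.5 kcal/mol to 7.4 kcal/mol. Eight of ten of the 56 steps of its class computed alike show a move between +0.9 kcal/mol and +1.2 kcal/mol, with a median of +1.0 kcal/mol: this step lies at the lower edge of that span. In eight of ten or more of these steps the class's median, added to the barrier at B3LYP-D3(BJ)/def2-SVP, gave the barrier at B3LYP-D3(BJ)/def2-TZVP to within 0.2 kcal/mol: on a next step of the class computed alike allow for that much. On this step itself 6.5 kcal/mol with the median added gives 7.5 kcal/mol, 0.1 kcal/mol from the 7.4 kcal/mol at B3LYP-D3(BJ)/def2-TZVP: within that allowance; with nothing added the two barriers lie 0.9 kcal/mol apart; this step is one of the 56 steps counted.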